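Two bonds concern us in `O=[N+]([O-])c1ccc([C:9]([CH2:8][O:6][CH:4]=[CH2:2])=[CH2:3])cc1>>O=[N+]([O-])c1ccc([C:9](=[CH2:8])[CH2:3][CH2:2][CH:4]=[O:6])cc1`: we have to make C2-C3 and break O6-C8. Let us read the drawing slowly. C2 is the methylene end of the vinyl group on O6, and C3 is the methylene end of the alkene at C9, the carbon that carries the nitrophenyl ring. In the reactant O6 stands between C4 and C8, and C8 is joined to C9. We can walk from C2 through C4, O6, C8 and C9 to C3, a chain of six atoms whose two ends are the atoms of the new bond.

The neighbours of those two bonds change as well. C4-O6 rises to a double bond, and C8-C9 rises to a double bond. C2-C4 drops to a single bond, and C9-C3 drops to a single bond.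

As drawn, from left to right, this step is a Claisen-type [3,3]-sigmatropic rearrangement of an allyl vinyl or allyl aryl ether, sulfide or amine.

We take the saddle point and the minima on both sides as optimised at B3LYP-D3(BJ)/def2-SVP. At that saddle point the reacting atoms form a ring of six atoms, in a boat shape. The two other levels on our board, PBE0-D3(BJ)/def2-TZVP and ωB97X-D/6-311+G(d,p), are single points on those geometries. How high is the barrier at each level? How far does the number differ from one level to the next? And what of the reaction energy?

Energies are given in electronic energy at B3LYP-D3(BJ)/def2-SVP in the gas phase and a barrier is counted from the reactant at its lowest located minimum, unless something else is named. Taking the levels in turn, going from B3LYP-D3(BJ)/def2-SVP to PBE0-D3(BJ)/def2-TZVP//B3LYP-D3(BJ)/def2-SVP, in electronic energy in the gas phase, raises the barrier, counted from the reactant at its lowest located minimum, by 1.4 kcal/mol. Next along the board, going from B3LYP-D3(BJ)/def2-SVP to ωB97X-D/6-311+G(d,p)//B3LYP-D3(BJ)/def2-SVP, in electronic energy in the gas phase, raises the barrier, counted from the reactant at its lowest located minimum, by 4.8 kcal/mol. Now we write up the barriers themselves, with the geometry's own level at the head of the line: the barrier in electronic energy above the reactant at its lowest located minimum in the gas phase, always with the saddle point and the minima on both sides as optimised at B3LYP-D3(BJ)/def2-SVP, comes to 29.3 kcal/mol at B3LYP-D3(BJ)/def2-SVP, 30.7 kcal/mol at PBE0-D3(BJ)/def2-TZVP and 34.1 kcal/mol at ωB97X-D/6-311+G(d,p).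

What about the two ends of the path, reactant against product? At the geometry's own level we write down a -17.1 kcal/mol reaction energy at B3LYP-D3(BJ)/def2-SVP in the gas phase, in electronic energy, between the reactant and the product, each at its lowest located minimum. For the first of the single-point levels the calculation gives a -18.1 kcal/mol reaction energy at PBE0-D3(BJ)/def2-TZVP//B3LYP-D3(BJ)/def2-SVP in the gas phase, in electronic energy, between the reactant and the product, each at its lowest located minimum. The second of them carries a -19.4 kcal/mol reaction energy at ωB97X-D/6-311+G(d,p)//B3LYP-D3(BJ)/def2-SVP in the gas phase, in electronic energy, between the reactant and the product, each at its lowest located minimum.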